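`CO[C-:4]([CH:8]=[CH2:5])[N+:9]#[C:6]C>>CO[C:4]1=[CH:8][CH2:5][C:6](C)=[N:9]1`

`C[C:6]#[N+:9][C-:4](c1c(F)c(F)c(F)c(F)c1F)[CH:8]=[CH2:5]>>C[C:6]1=[N:9][C:4](c2c(F)c(F)c(F)c(F)c2F)=[CH:8][CH2:5]1`

Read from left to right, both reactions drawn here are of one class: each is a 1,5-electrocyclisation of a C-vinyl nitrile ylide.

In the methoxy member and the pentafluorophenyl member alike, the reacting skeleton is the same open chain of five atoms: C5, C8, C4, N9 and C6. Each reactant is a neutral molecule drawn with separated formal charges, a negative charge on C4 and a positive charge on N9. C4 carries a vinyl group, made up of C8 and the terminal methylene carbon C5, and is also bonded to N9, which is joined by a triple bond to C6; a methyl group sits on C6 in both members. The two ends of the chain, C5 and C6, meet: C6-C5 forms as the one new bond, and no bond breaks. In the same step C4-C8 rises to a double bond and C8-C5 drops to a single bond. N9 and C6 are drawn with a double bond between them in the products. The one group that differs stands on C4: the methoxy member has a methoxy group attached through its oxygen, the pentafluorophenyl member a benzene ring bearing five fluorine atoms, attached through a ring carbon. C4 gains no new neighbour and lies two bonds from each end of the new bond. Each product is a neutral five-membered ring of C4, C8, C5, C6 and N9, with a methylene group at C5, the methyl group on C6 and the varied group on C4.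

One set of geometries, from B3LYP-D3(BJ)/def2-SVP, serves both levels; a gap is called only where it is larger than 1.0 kcal/mol; the numbers compared are electronic energies in the gas phase; for either member a barrier is the height above the reactant at its lowest located minimum.

The methoxy member's barrier stands at 11.2 kcal/mol and the pentafluorophenyl member's at 12.3 kcal/mol at B3LYP/def2-SVP, a gap of 1.1 kcal/mol with the methoxy member as the lower.

At B3LYP-D3(BJ)/def2-SVP one finds a barrier of 10.1 kcal/mol for the methoxy member and of 11.4 kcal/mol for the pentafluorophenyl member: the two lie 1.3 kcal/mol apart, and the methoxy member has the lower barrier.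

Set against B3LYP/def2-SVP, B3LYP-D3(BJ)/def2-SVP moves the methoxy member's barrier by -1.1 kcal/mol and the pentafluorophenyl member's by -0.9 kcal/mol; the gap, the pentafluorophenyl member's barrier less the methoxy member's, goes from +1.1 kcal/mol to +1.3 kcal/mol: a move of 0.2 kcal/mol.

Among 112 counted pairs that 98 reactions of the class form, 1.1 kcal/mol is the median size of a barrier's move and 0.4 kcal/mol that of a gap's; eight of ten gaps move by 0.8 kcal/mol or less; counted over the 61 pairs whose gap is called at B3LYP/def2-SVP: the same order at B3LYP-D3(BJ)/def2-SVP in 47, the other order in none, too close to call in 14; this pair is one of those counted.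

Where a further pair of the class comes in, what the gap is at B3LYP/def2-SVP serves as the estimate at B3LYP-D3(BJ)/def2-SVP, and eight of ten stay within 0.8 kcal/mol of that; the barriers themselves move at least twice as far: 1.1 kcal/mol in the median against 0.4 kcal/mol; the 0.8 kcal/mol comes from the spread of the gaps' moves and says nothing of the error of either level.

The gap of this pair moves by 0.2 kcal/mol, which lies within the 0.8 kcal/mol that covers eight cases of ten; the order of the two holds, with the methoxy member the lower at B3LYP/def2-SVP as at B3LYP-D3(BJ)/def2-SVP.

How often such an estimate holds was counted on some computed cases of the class; for further cases it may hold less often.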